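`[H]/[O+]=[CH:3]/[NH:7][O-:6].[H][H]`

Count the ring before trusting any number. At the saddle point the reacting atoms form a ring of five: C3, N7, O6, Ha and Hb. The starting molecules are `[H]/[O+]=[CH:3]/[NH:7][O-:6]` and `[H][H]`, and the product is `O[CH2:3][NH:7][OH:6]`. What has to happen can be read from the drawings. Hb-Ha breaks. C3-Hb forms at the carbon that is drawn with a double bond to the positively charged oxygen. O6-Ha forms at the oxygen that is drawn with the negative charge. N7 links C3 and O6, so the two hydrogen atoms, the carbon, the nitrogen and the oxygen close the ring. In the product both formal charges are gone and C3 carries a hydroxyl group, two hydrogen atoms and N7.

So much for the drawing. How high is the climb to this saddle point? A height means nothing until its terms are fixed, and here they are: barriers are counted from the separated molecules; unless something else is named they are given in electronic energy, in the gas phase, at B3LYP-D3(BJ)/def2-SVP. The geometries of the saddle point and of the minima beside it come from that level. On these terms the calculation gives a 21.2 kcal/mol barrier in electronic energy above the separated molecules at B3LYP-D3(BJ)/def2-SVP in the gas phase.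

A sceptic now asks what share of this number belongs to the level. How does the barrier change when the dispersion term is left out? How does it change at the other levels, when each one is applied as a single point to the same structures?

Take the dispersion term to begin with. Leaving it out, the calculation gives a 23.5 kcal/mol barrier in electronic energy above the separated molecules at B3LYP/def2-SVP//B3LYP-D3(BJ)/def2-SVP in the gas phase. Seen from the other side, at B3LYP-D3(BJ)/def2-SVP, in electronic energy, the D3(BJ) dispersion term lowers the barrier, counted from the separated molecules, by 2.3 kcal/mol.

Next comes a change of both method and basis set. The calculation then gives a 26.8 kcal/mol barrier in electronic energy above the separated molecules at M06-2X/def2-TZVP//B3LYP-D3(BJ)/def2-SVP in the gas phase. Set against the geometry's own level, going from B3LYP-D3(BJ)/def2-SVP to M06-2X/def2-TZVP//B3LYP-D3(BJ)/def2-SVP, in electronic energy in the gas phase, raises the barrier, counted from the separated molecules, by 5.6 kcal/mol.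

One level remains to be asked. There the calculation gives a 24.4 kcal/mol barrier in electronic energy above the separated molecules at ωB97M-V/def2-TZVP//B3LYP-D3(BJ)/def2-SVP in the gas phase. As for the distance from the starting number, going from B3LYP-D3(BJ)/def2-SVP to ωB97M-V/def2-TZVP//B3LYP-D3(BJ)/def2-SVP, in electronic energy in the gas phase, raises the barrier, counted from the separated molecules, by 3.3 kcal/mol.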